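`[cH:4]1[cH:8][n:3][n:6][cH:5][n:10]1.C[C:9](C=O)=[CH2:7]>>C[C@@:9]1(C=O)[C@H:8]2[CH:4]=[N:10][C@H:5]([N:6]=[N:3]2)[CH2:7]1`

`[cH:4]1[cH:8][n:3][n:6][cH:5][n:10]1.CC(=O)N[C:9](C)=[CH2:7]>>CC(=O)N[C@:9]1(C)[C@H:8]2[CH:4]=[N:10][C@H:5]([N:6]=[N:3]2)[CH2:7]1`

The pair shown is made of two reactions of a single class: each time, from left to right as drawn, a Diels-Alder reaction of an azine with an alkene or allene.

Both reactions share one ring on the left-hand side, six-membered, with C4, C8, N3, N6, C5 and N10 in that sequence around it. Beside it stands an alkene, C9-C7, in which C7 is a terminal methylene and C9 bears a methyl group and one other group. The right-hand side of each reaction is a single bicyclic molecule with C8 and C5 as bridgeheads, linked by three two-atom bridges: C9-C7, N3-N6 and C4-N10. Two bonds form, C8-C9 and C5-C7, and no link between labelled atoms is gone. C9-C7 drops to a single bond. The right-hand side draws N3-N6 and C4-N10 as double bonds, and C8-N3, N6-C5, C4-C8 and C5-N10 as single bonds. The one group that is changed is the other group on C9. In the formyl member it is a formyl group, attached through its carbon; in the acetamido member it is an acetamido group, attached through its nitrogen. On both sides of each reaction this group sits directly on C9, an atom whose bonds change: an alkene carbon on the left-hand side, and on the right-hand side a bridge atom bonded to C8 and C7.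

The structures of reactants and products were optimised once, at B3LYP-D3(BJ)/def2-SVP, and both levels use them; the reaction energies compared are electronic ones, for the gas phase; either member's reaction energy is a difference between the separate, relaxed molecules of the two sides: right-hand side less left-hand side; reaction energies are ranked with their signs, the more negative being the lower, and not ranked at 1.0 kcal/mol or less apart.

The reaction energies at B3LYP-D3(BJ)/def2-SVP are -9.6 kcal/mol (the formyl member) and -12.0 kcal/mol (the acetamido member): a difference of 2.4 kcal/mol, and the acetamido member lies lower.

The formyl member's reaction energy at ωB97M-V/def2-TZVP amounts to -14.0 kcal/mol, the acetamido member's to -17.3 kcal/mol, so that the acetamido member lies 3.3 kcal/mol lower.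

The acetamido member's reaction energy less the formyl member's equals the energy of an exchange on paper, in which the acetamido member's reaction runs forwards and the formyl member's backwards.

The shifts from B3LYP-D3(BJ)/def2-SVP to ωB97M-V/def2-TZVP are -4.4 kcal/mol (the formyl member) and -5.3 kcal/mol (the acetamido member); that takes the difference from -2.4 kcal/mol to -3.3 kcal/mol: a change of 0.9 kcal/mol.

Within the class (319 counted pairs from 277 reactions), one reaction energy shifts by 3.7 kcal/mol and a pair's difference by 0.6 kcal/mol (median sizes); in eight pairs out of ten the difference changes by 1.2 kcal/mol at most; 233 pairs can be ranked at B3LYP-D3(BJ)/def2-SVP, and at ωB97M-V/def2-TZVP the ranking is unchanged in 198, reversed in 1 and lost, as too close, in 34; this pair is one of the pairs counted for the class.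

In the case of one more pair from this class, take the difference at ωB97M-V/def2-TZVP to be its value at B3LYP-D3(BJ)/def2-SVP: within 1.2 kcal/mol of that value eight times out of ten; of the 233 ranked pairs the ranking survives in 198; a difference changes by 0.6 kcal/mol in the median, a reaction energy on its own shifts by 3.7 kcal/mol: at least twice as much; the counts compare one setting with the other and give no verdict on either level.

Held against that rule, this pair's difference changes by 0.9 kcal/mol, within the rule's 1.2 kcal/mol; the acetamido member stays the lower member, at B3LYP-D3(BJ)/def2-SVP and at ωB97M-V/def2-TZVP.

How often such an estimate holds was counted on some computed cases of the class; for further cases it may hold less often.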